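`CS/[CH:5]=[CH:1]/[CH:2]=[CH2:7].CCC[CH:9]=[O:3]`

The two reactions differ in one group: the substituent on C5 of the diene is methylthio in one member and 2-furyl in the other, and nothing else changes. The methylthio group joins C5 through its sulfur atom, the 2-furyl group through a carbon of its five-membered ring. The methylthio member is drawn as `CS/[CH:5]=[CH:1]/[CH:2]=[CH2:7].CCC[CH:9]=[O:3]>>CCC[C@@H:9]1[CH2:7][CH:2]=[CH:1][C@H:5](SC)[O:3]1`, and the 2-furyl member as `c1coc(/[CH:5]=[CH:1]/[CH:2]=[CH2:7])c1.CCC[CH:9]=[O:3]>>CCC[C@H:9]1[CH2:7][CH:2]=[CH:1][C@@H:5](c2ccco2)[O:3]1`. The partner in both is the aldehyde `CCC[CH:9]=[O:3]`, whose carbonyl carbon C9 carries a propyl group. The other diene carbons, C1, C2 and C7, bear only hydrogen.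

The drawings show what has to happen. The diene end C7 bonds to the carbonyl carbon C9, and the diene end C5 bonds to the carbonyl oxygen O3. Two bonds form, C7-C9 and C5-O3, and a six-membered ring closes. Inside that ring, C2-C1 rises to a double bond, C7-C2 drops to a single bond, C1-C5 drops to a single bond, and C9-O3 drops to a single bond. The varied group therefore sits directly on an atom that gains a bond, and it is attached to neither C7 nor C9.

Three questions are open. How high is the barrier with each group on C5? What happens at the transition state to C5-O3, the new bond at the substituted carbon? And where does each reaction end?

Unless the sentence names something else, read every energy as electronic energy at ωB97M-V/def2-TZVP on geometries from B3LYP-D3(BJ)/def2-SVP in the gas phase and every barrier as measured from the separated molecules. In the calculation, going from the 2-furyl member to the methylthio member lowers the barrier in electronic energy above the separated molecules at ωB97M-V/def2-TZVP//B3LYP-D3(BJ)/def2-SVP in the gas phase by 3.9 kcal/mol, from 25.7 kcal/mol to 21.8 kcal/mol.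

Each transition state has the endo shape, with propyl as the reference group, and its reacting atoms form a ring of six atoms. For the bonds at these saddle points, the bond orders are of Wiberg's kind, in the IAO basis, at B3LYP-D3(BJ)/def2-SVP. The inquiry starts at the carbon that carries the group, with C5-O3 set against the other new bond, C7-C9. In the optimised saddle point, at the transition state of the methylthio member, C7-C9 is further along than C5-O3. For the 2-furyl group, at the transition state of the 2-furyl member, C7-C9 is further along than C5-O3. Side by side, the two members are about the same in the mean share of their change in bond order that the two forming bonds have made, the share of its change in bond order that C7-C9 has made, the share of its change in bond order that C5-O3 has made and the synchronicity, all at the transition state.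

The step ends in the ring products `CCC[C@@H]1CC=C[C@H](SC)O1` and `CCC[C@H]1CC=C[C@@H](c2ccco2)O1`. For these two products, the reaction energy in electronic energy between the separate, relaxed molecules of the two sides at ωB97M-V/def2-TZVP//B3LYP-D3(BJ)/def2-SVP in the gas phase for the 2-furyl member, -22.3 kcal/mol, is higher than that for the methylthio member, -26.4 kcal/mol. For the method that supplied the geometries, the barrier in electronic energy above the separated molecules at B3LYP-D3(BJ)/def2-SVP in the gas phase for the 2-furyl member, 20.4 kcal/mol, is higher than that for the methylthio member, 16.9 kcal/mol.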